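The exam question: for `CC[C@:5]1(C(=O)N(C)C)[CH2:4][C:6](=O)[O:9]1>>CC[C:5](C(=O)N(C)C)=[O:9].O=[C:6]=[CH2:4]`, how high is the barrier, and how far does that number differ from level to level on the same optimised structures?

C4-C5 and O9-C6 break, C4-C6 rises to a double bond and C5-O9 rises to a double bond. The reactant `CC[C@:5]1(C(=O)N(C)C)[CH2:4][C:6](=O)[O:9]1` has a four-membered ring that runs from C5 through C4, C6 and O9 and back to C5. C5 bears an ethyl group and the dimethylamide group, C4 is a methylene carbon, and C6 carries the carbonyl oxygen outside the ring. Out of this ring come `CC[C:5](=[O:9])C(=O)N(C)C`, which keeps C5 and O9, and `[CH2:4]=[C:6]=O`, which keeps C4 and C6. As drawn, from left to right, this step is a [2+2] cycloreversion of a beta-lactone to a ketene and a carbonyl compound.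

The saddle point and the minima on both sides were optimised at B3LYP-D3(BJ)/def2-SVP, and every further level named here is a single point on those structures. Two questions are open. What energy lies at the saddle point, and what energy separates the two sides of the reaction? And how far from those figures does each further level stand?

Barriers are counted from the reactant at its lowest located minimum; unless something else is named they are given in electronic energy, in the gas phase, at B3LYP-D3(BJ)/def2-SVP. For this step the calculation gives a 54.0 kcal/mol barrier in electronic energy above the reactant at its lowest located minimum at B3LYP-D3(BJ)/def2-SVP in the gas phase. Between the two sides it finds a reaction energy in electronic energy between the separate, relaxed molecules of the two sides at B3LYP-D3(BJ)/def2-SVP in the gas phase that comes to 29.8 kcal/mol.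

The first single point pairs the functional of the geometry with another basis set. The saddle point comes out with a 53.5 kcal/mol barrier in electronic energy above the reactant at its lowest located minimum at B3LYP-D3(BJ)/6-31G(d)//B3LYP-D3(BJ)/def2-SVP in the gas phase. For the two sides there is a reaction energy in electronic energy between the separate, relaxed molecules of the two sides at B3LYP-D3(BJ)/6-31G(d)//B3LYP-D3(BJ)/def2-SVP in the gas phase that comes to 31.1 kcal/mol. Going from B3LYP-D3(BJ)/def2-SVP to B3LYP-D3(BJ)/6-31G(d)//B3LYP-D3(BJ)/def2-SVP, in electronic energy in the gas phase, moves the barrier, counted from the reactant at its lowest located minimum, by 0.5 kcal/mol, which counts as about the same.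

Next comes a second functional on the basis set of the geometry. Here the step carries a 60.2 kcal/mol barrier in electronic energy above the reactant at its lowest located minimum at PBE0-D3(BJ)/def2-SVP//B3LYP-D3(BJ)/def2-SVP in the gas phase. Beside it stands a reaction energy in electronic energy between the separate, relaxed molecules of the two sides at PBE0-D3(BJ)/def2-SVP//B3LYP-D3(BJ)/def2-SVP in the gas phase that comes to 37.7 kcal/mol. Going from B3LYP-D3(BJ)/def2-SVP to PBE0-D3(BJ)/def2-SVP//B3LYP-D3(BJ)/def2-SVP, in electronic energy in the gas phase, raises the barrier, counted from the reactant at its lowest located minimum, by 6.1 kcal/mol.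

A third functional uses the basis set of the first single point. The same saddle point now shows a 61.3 kcal/mol barrier in electronic energy above the reactant at its lowest located minimum at M06-2X/6-31G(d)//B3LYP-D3(BJ)/def2-SVP in the gas phase. The two sides are separated by a reaction energy in electronic energy between the separate, relaxed molecules of the two sides at M06-2X/6-31G(d)//B3LYP-D3(BJ)/def2-SVP in the gas phase that comes to 35.0 kcal/mol. Going from B3LYP-D3(BJ)/def2-SVP to M06-2X/6-31G(d)//B3LYP-D3(BJ)/def2-SVP, in electronic energy in the gas phase, raises the barrier, counted from the reactant at its lowest located minimum, by 7.2 kcal/mol.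

The fourth functional appears with two basis sets. With the first of these pairings the step has a 61.3 kcal/mol barrier in electronic energy above the reactant at its lowest located minimum at ωB97X-D/6-311+G(d,p)//B3LYP-D3(BJ)/def2-SVP in the gas phase. Its two sides show a reaction energy in electronic energy between the separate, relaxed molecules of the two sides at ωB97X-D/6-311+G(d,p)//B3LYP-D3(BJ)/def2-SVP in the gas phase that comes to 30.3 kcal/mol. Going from B3LYP-D3(BJ)/def2-SVP to ωB97X-D/6-311+G(d,p)//B3LYP-D3(BJ)/def2-SVP, in electronic energy in the gas phase, raises the barrier, counted from the reactant at its lowest located minimum, by 7.3 kcal/mol. With the second pairing the saddle point carries a 61.0 kcal/mol barrier in electronic energy above the reactant at its lowest located minimum at ωB97X-D/def2-TZVP//B3LYP-D3(BJ)/def2-SVP in the gas phase. For the two sides the calculation has a reaction energy in electronic energy between the separate, relaxed molecules of the two sides at ωB97X-D/def2-TZVP//B3LYP-D3(BJ)/def2-SVP in the gas phase that comes to 29.6 kcal/mol. Going from B3LYP-D3(BJ)/def2-SVP to ωB97X-D/def2-TZVP//B3LYP-D3(BJ)/def2-SVP, in electronic energy in the gas phase, raises the barrier, counted from the reactant at its lowest located minimum, by 7.0 kcal/mol.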